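Let us put `C[CH2:8][NH:3][CH2:9][C:5]#[N:4]` on the board and begin where the forecaster began. The forecaster thought of a single pericyclic fragmentation through a ring. We can count that ring off the drawing: H8, C8, N3, C9, C5 and N4, six atoms. The bonds that must change are plain from the two products, `[H]/[N:3]=[CH:8]/C` and `[NH:4]=[C:5]=[CH2:9]`. C8-H8 breaks, N4-H8 forms, and N3-C9 breaks. C8-N3 rises to a double bond, and so the ethyl side becomes an imine. C9-C5 rises to a double bond as well, and the cyano group ends up carrying H8 on its nitrogen.

Now the reasoning toward the barrier. The forecaster reasoned that the cyano group would be a reluctant acceptor of hydrogen. It reasoned that the lone pair on the nitrile nitrogen would point away from the ring, and that the triple bond would have to bend to reach the incoming hydrogen. The forecaster judged that the cumulated product would be less stable than the nitrile, so it expected the barrier to sit above a costly step. The methyl group on C8 and the nitrogen in the ring were expected to help only slightly. The forecaster concluded that the rearrangement would be demanding, with poor orbital alignment.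

From the same energy argument came the geometry. The forecaster reasoned that a costly step should have a transition state that looks like the products. It expected a stretched bond between C8 and H8, with the hydrogen already close to N4. It expected the cleavage between N3 and C9 to be far along too.

So what does the ring look like once we turn to the calculation? We start with the geometry. The two bonds that break start from C8-H8 measuring 1.11 Å at the reactant end of the path and N3-C9 measuring 1.45 Å. At the saddle point the calculation gives lengths of 1.17 Å for N4-H8 and 1.55 Å for C8-H8 and 1.99 Å for N3-C9 at the transition state. For reference, the new bond to nitrogen ends as N4-H8 measuring 1.03 Å at the product end of the path.

Lengths are one way to look at the ring, and bond orders are another. A word on conventions: the bond orders are of Wiberg's kind, in the IAO basis and the charges are IAO charges, at B3LYP-D3(BJ)/def2-SVP. The calculation gives a bond order of 0.60 for N4-H8 at the transition state, and for the two breaking bonds the bond order of N3-C9 at the transition state, 0.46, is larger than that of C8-H8, 0.28. Expressed as progress, N4-H8 has covered 68% of the way to its product bond order at the transition state, C8-H8 has covered 70% of the way to its product bond order, and N3-C9 has covered 55% of the way to its product bond order. Over the set, on average the three forming and breaking bonds stand at 64% of their change in bond order. The bonds that only change their order come out with a bond order of 1.50 for C8-N3, a bond order of 1.46 for C9-C5 and a bond order of 2.25 for C5-N4. The calculation also gives a synchronicity of 0.93 at the transition state, and the path runs in one stage.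

What does the migrating hydrogen carry on its way across? The calculation puts 0.10 e on H8 at the reactant end of the path and 0.19 e on H8 at the transition state. The receiving nitrogen has -0.23 e on N4 at the reactant end of the path and -0.31 e on N4 at the transition state.

Now we need the energies, and we fix the convention for them: energies are given in electronic energy at ωB97M-V/def2-TZVP//B3LYP-D3(BJ)/def2-SVP in the gas phase, unless something else is named, and a barrier is counted from the minimum at the reactant end of the path. For the step as a whole the calculation gives a reaction energy of 30.5 kcal/mol in electronic energy between the minima at the two ends of the path at ωB97M-V/def2-TZVP//B3LYP-D3(BJ)/def2-SVP in the gas phase. For the climb to the six-membered ring it gives a barrier of 67.8 kcal/mol in electronic energy above the minimum at the reactant end of the path at ωB97M-V/def2-TZVP//B3LYP-D3(BJ)/def2-SVP in the gas phase.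

We go through the guesses one at a time. On the bond from carbon to the migrating hydrogen: the blind forecast of 1.40 Å for C8-H8 at the transition state came out 0.15 Å too short, which counts as a hit. On the bond between the amine nitrogen and the methylene carbon: the forecast of 2.05 Å for N3-C9 came out 0.06 Å too long, which counts as a hit. On where the saddle point lies along the path: the blind forecast that the transition state would be late holds: the saddle point is late. On the height of the climb: the blind forecast of 52.0 kcal/mol for the barrier in electronic energy above the minimum at the reactant end of the path at ωB97M-V/def2-TZVP//B3LYP-D3(BJ)/def2-SVP in the gas phase came out 15.8 kcal/mol too low.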